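What does this ring ketone turn into in this step, and how high is the barrier on the way there?

Take the drawing, `C[C:7]1=[CH:3][C@H:8](C)[C:4](=[O:1])[CH2:2]1>>C[C:7](/[CH:3]=[CH:8]\C)=[CH2:2].[C-:4]#[O+:1]`, and start at the carbonyl carbon C4. It is double-bonded to O1 and sits in a five-membered ring between two carbons. On one side stands C8, a stereocentre that carries a methyl group and one hydrogen. On the other side stands C2, a methylene group with two hydrogens. One atom on round the ring from each of these neighbours lies the alkene: C3 bears one hydrogen and is joined to C8, C7 bears a methyl group and is joined to C2, and C3 and C7 share the ring's double bond.

Now read the right-hand side. There are two products, the diene `[CH2:2]=[C:7](C)/[CH:3]=[CH:8]\C` and carbon monoxide `[C-:4]#[O+:1]`. Carbon monoxide holds C4 and O1, so the carbonyl unit has left the ring. The diene holds the four remaining ring carbons, C2, C7, C3 and C8, and the methyl groups stay on C7 and C8.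

For C4 to leave, both of its ring bonds have to go: C8-C4 breaks and C2-C4 breaks. Two bonds break and none forms. The four remaining carbons then have to be redrawn. C3-C7 drops to a single bond. C8-C3 rises to a double bond, and C7-C2 rises to a double bond. So the one alkene of the ring becomes the two alkenes of a diene, with C7 and C3 as its inner carbons and C2 and C8 as its outer ones. At the carbonyl unit, C4-O1 rises to a triple bond, and the product is drawn with a negative charge on C4 and a positive charge on O1. The ring ketone carries no formal charge anywhere. These changes all belong to one step, with one saddle point between the ring ketone and its two products. How high that saddle point stands is a question for the calculation.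

No structure was relaxed in a solvent: each number there rests on single points at the gas-phase geometries and is set against the gas phase; energies are electronic, at B3LYP-D3(BJ)/def2-SVP, the barrier counted from the minimum at the reactant end of the path; 0.5 kcal/mol or less counts as about the same. The calculation finds a barrier of 57.5 kcal/mol in the gas phase. With the conductor-like model, acetonitrile raises the barrier by 2.1 kcal/mol; toluene raises it by 1.1 kcal/mol. With SMD, acetonitrile raises the barrier by 3.4 kcal/mol; toluene raises it by 2.6 kcal/mol. The two continuum models part most for toluene: SMD gives a barrier 1.5 kcal/mol higher than the conductor-like model. Charges are IAO charges. The labelled atoms are, as drawn, C7, C3, C8, C4 and C2 of the ring and the carbonyl oxygen O1: C8-C4 and C2-C4 break, C3-C7 drops to a single bond, C8-C3 and C7-C2 rise to double bonds, and C4-O1 rises to a triple bond. The labelled atoms bear 0.41 e less charge, whatever its sign, at the transition state than at the reactant end of the path. Take the 7,221 steps computed alike whose labelled atoms bear over 0.10 e less charge, signs aside, at the transition state: in every 100 of them acetonitrile in the conductor-like model lowers the barrier in 31, leaves it about the same in 37 and raises it in 32; this step is among the 32 with the higher barrier; in SMD acetonitrile raises this step's barrier.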